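`CC(=O)[N-:6][N+:8](C)=[CH2:3].C/[CH:4]=[CH:1]\CC#N`

On the azomethine imine side, N6 carries an acetyl group and the negative formal charge, N8 carries a methyl group and the positive one, and C3 is a bare methylene end on N8. On the alkene, C4 bears a methyl group and C1 a cyanomethyl group. The whole step as drawn: `CC(=O)[N-:6][N+:8](C)=[CH2:3].C/[CH:4]=[CH:1]\CC#N>>CC(=O)[N:6]1[N:8](C)[CH2:3][C@@H:1](CC#N)[C@H:4]1C`.

As drawn, from left to right, this step is a 1,3-dipolar cycloaddition of an azomethine imine to an alkene.

Two bonds form, C3-C1 and N6-C4, and the drawn product has a five-membered ring of N6, N8, C3, C1 and C4. C3-N8 drops to a single bond. C1-C4 drops to a single bond too. The transition state has the endo shape, with the methyl group as the reference group on the alkene.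

The saddle point and the minima on both sides were optimised at B3LYP-D3(BJ)/def2-SVP in the gas phase. Every other level here is a single point on those structures. Open questions for my notes: how high is the barrier on this saddle point, what does each other level give for it, and what happens to the reaction energy from level to level?

What follows is electronic energy at B3LYP-D3(BJ)/def2-SVP in the gas phase, with each barrier counted from the separated molecules, wherever nothing else is named. For the saddle point itself, the calculation arrives at a barrier that comes to 6.3 kcal/mol in electronic energy above the separated molecules at B3LYP-D3(BJ)/def2-SVP in the gas phase. The first single point returns a barrier that comes to 17.5 kcal/mol in electronic energy above the separated molecules at B3LYP/6-31G(d)//B3LYP-D3(BJ)/def2-SVP in the gas phase. The second single point returns a barrier that comes to 6.3 kcal/mol in electronic energy above the separated molecules at B3LYP-D3(BJ)/6-31G(d)//B3LYP-D3(BJ)/def2-SVP in the gas phase.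

Now the product side, the ring `CC(=O)N1[C@H](C)[C@H](CC#N)CN1C` against the starting pair. The geometry's own level yields a reaction energy that comes to -46.7 kcal/mol in electronic energy between the separate, relaxed molecules of the two sides at B3LYP-D3(BJ)/def2-SVP in the gas phase. The first single point yields a reaction energy that comes to -36.4 kcal/mol in electronic energy between the separate, relaxed molecules of the two sides at B3LYP/6-31G(d)//B3LYP-D3(BJ)/def2-SVP in the gas phase. The second single point yields a reaction energy that comes to -46.1 kcal/mol in electronic energy between the separate, relaxed molecules of the two sides at B3LYP-D3(BJ)/6-31G(d)//B3LYP-D3(BJ)/def2-SVP in the gas phase.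

Back to the saddle point, for the shifts against the geometry's own level, in the same order. Going from B3LYP-D3(BJ)/def2-SVP to B3LYP/6-31G(d)//B3LYP-D3(BJ)/def2-SVP, in electronic energy in the gas phase, raises the barrier, counted from the separated molecules, by 11.2 kcal/mol. And for the second single point, going from B3LYP-D3(BJ)/def2-SVP to B3LYP-D3(BJ)/6-31G(d)//B3LYP-D3(BJ)/def2-SVP, in electronic energy in the gas phase, moves the barrier, counted from the separated molecules, by 0.0 kcal/mol: the two values count as about the same.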